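`CC(=O)[C@H:6](C)[CH2:4][O:2][CH:1]=[O:7]`

On C6 sit an acetyl group, a methyl group and the hydrogen H6. Next to it, C4 is a plain methylene carbon, and it carries the ester oxygen O2. That oxygen leads on to C1, a carbon with one hydrogen and a doubly bound oxygen, O7. A synthetic chemist reads this as a primary ester with a ketone on the neighbouring carbon. The reaction as drawn is `CC(=O)[C@H:6](C)[CH2:4][O:2][CH:1]=[O:7]>>CC(=O)[C:6](C)=[CH2:4].[O:2]=[CH:1][OH:7]`. The step drawn here, read from left to right, is an ester pyrolysis (syn elimination of an acid from a carboxylic or carbonic ester).

Reading the two sides against each other, H6 moves from C6 to O7. So H6-O7 forms, and H6-C6 and C4-O2 break. C6-C4 rises to a double bond, O2-C1 rises to a double bond, and C1-O7 drops to a single bond. The reacting atoms form a ring of six atoms at the transition state.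

What should one expect from these structures alone? The forecaster reasoned that the acetyl group on C6 would make H6 somewhat acidic. It reasoned that the new C6-C4 double bond would be conjugated with the ketone. Both features should make the hydrogen transfer easier than in a plain alkyl ester, and they should pull the barrier down somewhat. The forecaster judged the cleavage of C4-O2 to be the more demanding part. The forecaster expected H6-O7 to change ahead of C4-O2. The forecaster pictured the transition state roughly midway between the two ends of the path. It also expected one continuous stage with no intermediate.

Energies are given in electronic energy at B3LYP-D3(BJ)/def2-SVP in the gas phase, unless something else is named, and a barrier is counted from the minimum at the reactant end of the path. The bond orders are of Wiberg's kind, in the IAO basis. The atoms to watch are H6, C6 and O7, with the C4-O2 bond beside them. In the calculation, at 2% of the stretch of the path in which the bonds change the electronic energy at B3LYP-D3(BJ)/def2-SVP in the gas phase is 10.8 kcal/mol above the minimum at the reactant end of the path, with H6-O7 at 1.88 Å (bond order 0.04), H6-C6 at 1.10 Å (0.84), C4-O2 at 1.45 Å (0.90).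

Where on the path does the transition state lie? The transition state comes at 69% of the stretch of the path in which the bonds change. The same atoms are the ones to read at that point. The calculation has it that at 69% of the stretch of the path in which the bonds change the electronic energy at B3LYP-D3(BJ)/def2-SVP in the gas phase is 41.6 kcal/mol above the minimum at the reactant end of the path, with H6-O7 at 1.20 Å (bond order 0.46), H6-C6 at 1.43 Å (0.35), C4-O2 at 1.82 Å (0.50).

How high is the barrier? The calculation gives a 46.5 kcal/mol barrier in electronic energy above the minimum at the reactant end of the path at ωB97M-V/def2-TZVP//B3LYP-D3(BJ)/def2-SVP in the gas phase. The path's own figure is a 41.6 kcal/mol barrier in electronic energy above the minimum at the reactant end of the path at B3LYP-D3(BJ)/def2-SVP in the gas phase. The blind forecast of 38.0 kcal/mol for the barrier in electronic energy above the minimum at the reactant end of the path at B3LYP-D3(BJ)/def2-SVP in the gas phase was 3.6 kcal/mol too low. As to the place of the saddle point, the blind forecast that the transition state would be central holds: judged by how far the bond changes have come at the transition state, 57% on average (under 40% early, over 60% late), the transition state is central; the per cent of the stretch says where it lies on the way, which is another measure.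

Do H6-C6 and C4-O2 change together or one after the other? Along the path H6-C6 and C4-O2 change together. In the computed path, H6-O7 reaches half of its change at 67% of the stretch of the path in which the bonds change, and C4-O2 reaches half of its change at 71% of that stretch. On the sequence, the blind forecast that H6-O7 would change before C4-O2 along the path stays open: the calculation does not settle it. The forecast that the path would run in one stage holds: the path has a single stage.

The point at 69% of the stretch of the path in which the bonds change is not the path's end: its energy stands 38.3 kcal/mol above the minimum at the product end of the path. The step has a reaction energy of 3.3 kcal/mol in electronic energy between the minima at the two ends of the path at B3LYP-D3(BJ)/def2-SVP in the gas phase.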